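The forecaster could see the two structures, the bonds that change, the level and the medium, and it could see no number of the calculation. As drawn, from left to right, this step is a [2+2] cycloaddition of two ketenes to a cyclobutane-1,3-dione. Partner A is `C[CH:6]=[C:2]=O`, which bears C2 and C6, and partner B is `O=[C:4]=[CH:1]Br`, which bears C1 and C4. What can anyone read from the drawings? C6 bears the methyl group and C1 bears the bromine. Two bonds form, C6-C4 and C2-C1, and each joins the end carbon of one molecule to the central carbon of the other. C6-C2 drops to a single bond and C1-C4 drops to a single bond.

The forecaster reasoned that the methyl group would make C6 the more nucleophilic end carbon. It reasoned that the bromine would drain electron density and make C4 the most electrophilic site. The forecaster concluded that C6 attacking C4 should be the first and strongest interaction, and that C2-C1 should trail behind. The forecaster expected C6-C4 to be already short at the transition state and C2-C1 to be still long. The forecaster expected the transition state to be central in position. The forecaster thought that a donating methyl group opposite a withdrawing bromine would stabilise the developing charge separation and lower the cost. The forecaster judged that lost translational and rotational freedom and the twisting of both cumulenes would add to the barrier in enthalpy, but it was mistaken to count the lost freedom, which is a cost in entropy.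

What has to be known first is whether a saddle point exists for this step at all. The calculation locates one, with a single imaginary frequency of 202i cm-1. How close have C6 and C4 come there? The optimised structure has C6-C4 at 1.71 Å at the transition state; the forecast of 1.90 Å for C6-C4 is 0.19 Å longer than the calculated value. And the second contact, between C2 and C1? Here the structure has C2-C1 at 2.66 Å; the forecast of 2.50 Å for C2-C1 is 0.16 Å shorter than the calculated value. For scale, the path ends with C6-C4 at 1.54 Å at the product end of the path and C2-C1 at 1.55 Å.

How much bonding do those distances carry? Charges are IAO charges and bond orders are Wiberg bond orders in the IAO basis, at B3LYP-D3(BJ)/def2-SVP. The two new contacts show a bond order of 0.66 for C6-C4 at the transition state and a bond order of 0.13 for C2-C1. The two carbon-carbon bonds of the ketenes stand at a bond order of 1.22 for C6-C2 and a bond order of 1.44 for C1-C4. Put as progress, C6-C4 stands at 70% of its change in bond order, while C2-C1 stands at 14% of its change in bond order. The two forming bonds have made 42% of their change in bond order on average. Where on the path does that place the saddle point? The blind forecast that the transition state would be central holds: this is a central transition state. The path has a single stage.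

Which frontier orbitals face each other across the closest gap? The gap from the HOMO of partner B to the LUMO of partner A at B3LYP-D3(BJ)/def2-SVP, 5.5 eV, is larger than the gap from the HOMO of partner A to the LUMO of partner B at B3LYP-D3(BJ)/def2-SVP, 3.9 eV.

What remains is the cost, and its terms need fixing before any energy is quoted: barriers are counted from the separated molecules; unless something else is named they are given in enthalpy, in the gas phase, at ωB97M-V/def2-TZVP//B3LYP-D3(BJ)/def2-SVP. Deforming the two molecules into their shapes at the saddle point is the first expense to ask about. The electronic distortion energy of partner B at B3LYP-D3(BJ)/def2-SVP in the gas phase, 27.5 kcal/mol, is larger than that of partner A, 11.4 kcal/mol. Against that stands an electronic interaction energy of -29.8 kcal/mol between the two distorted partners at the transition state at B3LYP-D3(BJ)/def2-SVP in the gas phase. The step as a whole comes with a -28.4 kcal/mol reaction energy in enthalpy between the separate, relaxed molecules of the two sides at ωB97M-V/def2-TZVP//B3LYP-D3(BJ)/def2-SVP in the gas phase. How high is the pass itself? One answer is a barrier in electronic energy above the separated molecules at B3LYP-D3(BJ)/def2-SVP in the gas phase that comes to 9.0 kcal/mol. The answer in the terms fixed above is a barrier in enthalpy above the separated molecules at ωB97M-V/def2-TZVP//B3LYP-D3(BJ)/def2-SVP in the gas phase that comes to 13.5 kcal/mol; the blind forecast of 21.0 kcal/mol for the barrier in enthalpy above the separated molecules at ωB97M-V/def2-TZVP//B3LYP-D3(BJ)/def2-SVP in the gas phase lies 7.5 kcal/mol over the calculated value.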